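Let us start with what stands on the board. We draw the acetamido ether, `[CH2:7]=[CH:3][CH2:8][O:9][c:6]1[cH:5][cH:11][cH:1]cc1NC(C)=O`, and beside it the ether with the methoxycarbonyloxy group, `[CH2:7]=[CH:3][CH2:8][O:9][c:6]1[cH:5][cH:11][cH:1]cc1OC(=O)OC`. Each carries an allyl chain on O9, and O9 sits on the ring carbon C6. We write the acetamido member out with its labels: `CC(=O)Nc1c[cH:1][cH:11][cH:5][c:6]1[O:9][CH2:8][CH:3]=[CH2:7]>>CC(=O)NC1=C[CH:1]=[CH:11][C@@H:5]([CH2:7][CH:3]=[CH2:8])[C:6]1=[O:9]`. In this one step C5-C7 forms and O9-C8 breaks. C6-O9 rises to a double bond, C8-C3 rises to a double bond, and C3-C7 drops to a single bond. The six atoms O9, C8, C3, C7, C5 and C6 make the ring of the transition state, a chair in both members. What differs is the group on the other ring neighbour of C6, the one across from C5. That group stands outside the ring of six, next to the carbon that bears O9.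

From the structures the forecaster reasoned that O9 would take on negative charge on its way to a carbonyl-like oxygen. It expected the hydrogen on the acetamido nitrogen to bind to O9, and it thought this contact would tighten at the saddle point relative to the reactant. The forecaster argued that the amide nitrogen would also feed electron density into the ring. The forecaster reasoned that the methoxycarbonyloxy group would offer no such help, and it expected that group to draw density away and to repel O9 through its ring oxygen. The forecaster concluded that the acetamido member would have the lower barrier, and it also guessed the size of the gap.

What follows is electronic energy at ωB97M-V/def2-TZVP on geometries from B3LYP-D3(BJ)/def2-SVP in the gas phase, with each barrier counted from the reactant at its lowest located minimum, wherever nothing else is named. The blind forecast that the acetamido member would have the lower barrier holds: the barrier in electronic energy above the reactant at its lowest located minimum at ωB97M-V/def2-TZVP//B3LYP-D3(BJ)/def2-SVP in the gas phase for the methoxycarbonyloxy member, 38.8 kcal/mol, is higher than that for the acetamido member, 36.0 kcal/mol. On the size of the gap, the blind forecast of 2.5 kcal/mol for the gap by which the acetamido member would lie below the other, both barriers taken in electronic energy above the reactant at its lowest located minimum at ωB97M-V/def2-TZVP//B3LYP-D3(BJ)/def2-SVP in the gas phase, came out 0.3 kcal/mol too small, which counts as a hit. With both barriers on the board, the barrier in electronic energy above the reactant at its lowest located minimum at ωB97M-V/def2-TZVP//B3LYP-D3(BJ)/def2-SVP in the gas phase of the methoxycarbonyloxy member lies 2.8 kcal/mol above that of the acetamido member.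

Now we look at the saddle points, with O9-C8 and C5-C7 as our two questions. The acetamido member shows C5-C7 at 2.28 Å and O9-C8 at 2.16 Å at the transition state of the acetamido member. The methoxycarbonyloxy member shows C5-C7 at 2.25 Å and O9-C8 at 2.17 Å at the transition state of the methoxycarbonyloxy member. To talk about how far each bond has come, we need one definition: by bond order is meant the Wiberg bond order in the IAO basis, at B3LYP-D3(BJ)/def2-SVP. The two members are about the same in the O9-C8 distance, the mean share of their change in bond order that the two forming and breaking bonds have made and the synchronicity, all at the transition state. Taking each member alone, at the transition state of the acetamido member, O9-C8 is further along than C5-C7. In the same way, at the transition state of the methoxycarbonyloxy member, C5-C7 is less advanced than O9-C8. As for its place on the path, the transition state is central in both members.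

And where does the step end? The reaction energy in electronic energy between the reactant and the product, each at its lowest located minimum at ωB97M-V/def2-TZVP//B3LYP-D3(BJ)/def2-SVP in the gas phase for the acetamido member, 5.1 kcal/mol, is lower than that for the methoxycarbonyloxy member, 8.6 kcal/mol. One more comparison goes on the board, the barrier from the geometry calculation itself. The barrier in electronic energy above the reactant at its lowest located minimum at B3LYP-D3(BJ)/def2-SVP in the gas phase for the acetamido member, 29.4 kcal/mol, is lower than that for the methoxycarbonyloxy member, 31.8 kcal/mol.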